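Which bonds have to be made and broken in the step `C=[CH:7][NH:5][C:1](=C)[O:6]O>>C=[CH:7][O:6]O.C=[C:1]=[NH:5]`? One bond forms, C7-O6, and two break, N5-C7 and C1-O6, while N5-C1 rises to a double bond. By its class are meant the steps of two public data sets, computed anew, that share its pattern of bonds formed, broken and changed in order between the same elements.

What is the reactant? `C=[CH:7][NH:5][C:1](=C)[O:6]O` is an open chain with a nitrogen at its centre. N5 bears one hydrogen and two carbon neighbours, C7 and C1. C7 is the inner carbon of a vinyl group: it carries one hydrogen and a double bond to a terminal methylene carbon. C1 carries no hydrogen: it has a double bond to its own terminal methylene carbon and single bonds to N5 and O6. O6 is the inner oxygen of a hydroperoxy group, bonded to C1 and to a second oxygen that bears the hydrogen.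

What stays as drawn? Both terminal methylene carbons keep their double bonds, and C7 and N5 each keep their hydrogen. O6 stays bonded to the second oxygen, which keeps its hydrogen. No hydrogen changes atom.

Which atoms make up the reacting centre? At the saddle point, C7, N5, C1 and O6 form a ring of four atoms.

What is new in the products? The one reactant gives two molecules. In `C=[CH:7][O:6]O` the new bond is C7-O6: C7 now bears the hydroperoxy group. In `C=[C:1]=[NH:5]` the new double bond is N5-C1: C1 now has two double bonds, one to N5 and one to its methylene carbon, and N5 bears its hydrogen and C1.

On geometries from B3LYP-D3(BJ)/def2-SVP throughout: electronic energies in the gas phase, with barriers from the minimum at the reactant end of the path.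

At B3LYP/def2-SVP this step's barrier is 85.0 kcal/mol, at B3LYP-D3(BJ)/def2-SVP 84.6 kcal/mol: a move by -0.4 kcal/mol.

Among the 143 steps of its class computed alike the median move is -0.3 kcal/mol; between -1.0 kcal/mol and +0.3 kcal/mol lie eight of ten: this step lies inside that span.

The class's median move, -0.3 kcal/mol, is small: what counts on a next step of this class computed alike is the allowance: the barrier at B3LYP/def2-SVP with the median added came within 0.7 kcal/mol of the barrier at B3LYP-D3(BJ)/def2-SVP in eight of ten or more of these steps.

This step's own sum, 84.7 kcal/mol, misses its barrier at B3LYP-D3(BJ)/def2-SVP by 0.1 kcal/mol: within the allowance; without the median added the miss is 0.4 kcal/mol; this step is itself among the 143 steps counted.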